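Start with what sits on the reacting atoms. In the diene `[CH2:2]=[CH:9]/[CH:4]=[CH:5]/Cl` a chlorine stands on C5, while the other end, C2, is a plain methylene carbon. In the aldehyde `[O:1]=[CH:7]C1CC1` the carbonyl carbon C7 carries a cyclopropyl ring and is double-bonded to O1. Ring closure to `Cl[C@H:5]1[CH:4]=[CH:9][CH2:2][O:1][C@H:7]1C1CC1` needs two new bonds: C5-C7 forms and C2-O1 forms. The reacting atoms make a ring of six atoms at the endo transition state.

From the structures one would expect a reluctant reaction. The forecaster reasoned that a plain carbonyl group should be a poor partner for a neutral diene. It thought the cyclopropyl group would push the empty carbonyl orbital up in energy. In the forecaster's view the chlorine should deactivate the diene, and it reasoned that no acid or medium would help. For the energy released, the forecaster argued that exchanging a carbonyl pi bond should pay back less than in the all-carbon case. It expected the neighbouring chlorine and cyclopropyl groups to cost the product something as well.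

Now to the energies, where the level is ωB97M-V/def2-TZVP//B3LYP-D3(BJ)/def2-SVP in the gas phase and the energies are given in electronic energy, unless something else is named; a barrier is counted from the separated molecules. The calculation finds a barrier in electronic energy above the separated molecules at ωB97M-V/def2-TZVP//B3LYP-D3(BJ)/def2-SVP in the gas phase that comes to 27.5 kcal/mol. On the height of the climb, the blind forecast of 29.0 kcal/mol for the barrier in electronic energy above the separated molecules at ωB97M-V/def2-TZVP//B3LYP-D3(BJ)/def2-SVP in the gas phase came out 1.5 kcal/mol too high, which counts as a hit. The blind forecast of -20.0 kcal/mol for the reaction energy in electronic energy between the separate, relaxed molecules of the two sides at ωB97M-V/def2-TZVP//B3LYP-D3(BJ)/def2-SVP in the gas phase came out 3.9 kcal/mol too high.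

That climb can be quoted in other kinds of energy. As a start, going from electronic energy to electronic energy with zero-point energy at B3LYP-D3(BJ)/def2-SVP in the gas phase raises the barrier, counted from the separated molecules, by 2.1 kcal/mol. In enthalpy the same saddle point shows a barrier in enthalpy above the separated molecules at ωB97M-V/def2-TZVP//B3LYP-D3(BJ)/def2-SVP in the gas phase that comes to 28.6 kcal/mol. The free energy of activation is the free energy of the transition state minus the free energy of the starting molecules. Here it appears as a barrier in free energy (harmonic, 1 atm) above the separated molecules at ωB97M-V/def2-TZVP//B3LYP-D3(BJ)/def2-SVP in the gas phase that comes to 43.0 kcal/mol. With the other treatment of the soft vibrations one obtains a barrier in free energy (low modes after Grimme, 1 atm) above the separated molecules at ωB97M-V/def2-TZVP//B3LYP-D3(BJ)/def2-SVP in the gas phase that comes to 43.5 kcal/mol. Changing the standard state leaves a barrier in free energy (harmonic, 1 M) above the separated molecules at ωB97M-V/def2-TZVP//B3LYP-D3(BJ)/def2-SVP in the gas phase that comes to 41.1 kcal/mol.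

Next the method is varied: on the geometries optimised at B3LYP-D3(BJ)/def2-SVP, the saddle point's and those of the minima on both sides, the barrier in electronic energy above the separated molecules in the gas phase comes to 21.9 kcal/mol at B3LYP-D3(BJ)/def2-SVP, 24.0 kcal/mol at M06-2X/6-31G(d), 27.5 kcal/mol at M06-2X/def2-TZVP, 19.9 kcal/mol at PBE0-D3(BJ)/def2-SVP and 27.5 kcal/mol at ωB97M-V/def2-TZVP. Finally the surroundings. For acetonitrile, going from the gas phase to the SMD (solvation model based on density) continuum model of acetonitrile at B3LYP-D3(BJ)/def2-SVP, in electronic energy, raises the barrier, counted from the separated molecules, by 1.2 kcal/mol. For toluene, going from the gas phase to the SMD (solvation model based on density) continuum model of toluene at B3LYP-D3(BJ)/def2-SVP, in electronic energy, moves the barrier, counted from the separated molecules, by 0.9 kcal/mol, which counts as about the same.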